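`Fc1ccc([C:7]2=[C:5](Cl)[C:2](=[O:8])[C:10](=[O:3])[O:1]2)cc1>>[O+:3]#[C-:10].Fc1ccc([C:7](=[O:1])[C:5](Cl)=[C:2]=[O:8])cc1`

`COC(=O)C[C:7]1=[C:5](Cl)[C:2](=[O:8])[C:10](=[O:3])[O:1]1>>COC(=O)C[C:7]([C:5](Cl)=[C:2]=[O:8])=[O:1].[C-:10]#[O+:3]`

One class holds both reactions shown: taken from left to right as drawn, either one is a loss of carbon monoxide from a furan-2,3-dione to an alpha-oxoketene.

Same in both reactions: one molecule on the left-hand side, two on the right-hand side. The left-hand molecule has a five-membered ring with one ring oxygen and two neighbouring carbonyl groups. Going round the ring: O1, C7, C5, C2, C10, back to O1, with O8 on C2 and O3 on C10. On the right-hand side stand carbon monoxide, made up of C10 and O3, and an open chain in which C7 is a ketone carbon bonded to O1 and C5, and C5 is joined to the ketene unit of C2 and O8. Two bonds are gone: O1-C10 and C10-C2 break, and the ring is open. No new pair of atoms is bonded on the right-hand side. Between atoms that stay bonded, the drawing changes too: O1-C7 rises to a double bond, C2-C5 rises to a double bond, C5-C7 drops to a single bond, and C10-O3 rises to a triple bond. The one changed group sits directly on C7, an atom whose bonds change, on both sides. The 4-fluorophenyl member carries a benzene ring there, joined through one ring carbon, with fluorine on the ring carbon opposite. The (methoxycarbonyl)methyl member carries a methylene carbon there, and that methylene bears the ester group.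

The same structures, optimised at B3LYP-D3(BJ)/def2-SVP, are used for both kinds of energy, and the harmonic frequencies come from that level; reaction energies are ranked with their signs, the more negative being the lower, and not ranked at 1.0 kcal/mol or less apart; what is compared throughout is the reaction energy at B3LYP-D3(BJ)/def2-SVP in the gas phase; both reaction energies are defined alike: the difference between the separate, relaxed molecules of the two sides, with the left-hand side subtracted; in the free energies the temperature is 298.15 K and each molecule is an ideal gas at 1 atm; both reactions split one molecule into two; the entropy gained with the new free motion enters only the free energy, with a minus sign.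

In electronic energy the 4-fluorophenyl member shows a reaction energy of 29.0 kcal/mol, the (methoxycarbonyl)methyl member one of 24.3 kcal/mol: the (methoxycarbonyl)methyl member is lower in reaction energy by 4.7 kcal/mol.

Taken in free energy, the reaction energy is 13.3 kcal/mol in the 4-fluorophenyl member's case and 9.7 kcal/mol in the (methoxycarbonyl)methyl member's; the two differ by 3.6 kcal/mol, with the (methoxycarbonyl)methyl member the lower.

The difference, the (methoxycarbonyl)methyl member's reaction energy less the 4-fluorophenyl member's, is itself a reaction energy: that of a formal exchange, the (methoxycarbonyl)methyl member's reaction run forwards and the 4-fluorophenyl member's run backwards.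

Between electronic energy and free energy the shifts in reaction energy are -15.7 kcal/mol for the 4-fluorophenyl member, -14.6 kcal/mol for the (methoxycarbonyl)methyl member; that takes the difference from -4.7 kcal/mol to -3.6 kcal/mol: a change of 1.1 kcal/mol.

The count for this class covers 341 pairs built from 235 reactions: this change of the kind of energy shifts a reaction energy by 15.7 kcal/mol and the difference within a pair by 0.3 kcal/mol, median sizes; in eight pairs out of ten the difference changes by at most 0.6 kcal/mol; of 196 pairs with a lower member in electronic energy, that member is still the lower in free energy in 188, the other one in none, and the call is too close in 8; this pair was itself counted.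

For a pair of the class that was not counted, estimate the difference in free energy by the one in electronic energy; eight times out of ten the two lie within 0.6 kcal/mol; in 188 of the 196 ranked pairs the lower member stays the same; single reaction energies are shifted at least twice as much, 15.7 kcal/mol against 0.3 kcal/mol in the median; what is measured is the change of the kind of energy, not the error of the harmonic treatment.

In this pair the difference changes by 1.1 kcal/mol, outside the rule's 0.6 kcal/mol; the (methoxycarbonyl)methyl member stays the lower member, in electronic energy and in free energy.

How often such an estimate holds was counted on some computed cases of the class; for further cases it may hold less often.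

B3LYP-D3(BJ)/def2-SVP puts the electronic reaction energies too high: on the same geometries ωB97M-V/def2-TZVP gives +20.5 kcal/mol for the 4-fluorophenyl member and +17.7 kcal/mol for the (methoxycarbonyl)methyl member.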